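What sits on the reacting atoms of `C/[CH:1]=[CH:6]/[CH2:2][O:4]/[CH:8]=[CH:5]/Cc1ccccc1>>C[C@@H:1]([CH:6]=[CH2:2])[C@H:5](Cc1ccccc1)[CH:8]=[O:4]`? On the left, C1 carries a methyl group, C5 carries a benzyl group, and O4 links C2 to C8. Which bonds have to change? As drawn, C5-C1 forms and O4-C2 breaks. C8-O4 rises to a double bond and C2-C6 rises to a double bond, while C5-C8 drops to a single bond and C6-C1 drops to a single bond.

As drawn, from left to right, this step is a Claisen-type [3,3]-sigmatropic rearrangement of an allyl vinyl or allyl aryl ether, sulfide or amine.

What shape must be reckoned with? At the saddle point the reacting atoms form a ring of six atoms, and that ring is a boat.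

What should such a step cost? The forecaster reasoned that C1 and C5 would carry their methyl and benzyl groups close to each other as they bond. It reasoned that the boat would sit above a chair path through eclipsed ends and poorer orbital alignment. It expected these penalties to push the barrier past that of an unsubstituted parent in the chair. The forecaster argued that trading a carbon-carbon pi bond and a carbon-oxygen single bond for a strong carbon-oxygen double bond and a carbon-carbon single bond would make the step run downhill. It expected part of that gain to be offset by the two groups on neighbouring centres and by the lost conjugation of the vinyl ether oxygen.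

Before any energy means anything, its terms must be fixed: here the level is ωB97M-V/def2-TZVP//B3LYP-D3(BJ)/def2-SVP in the gas phase, energies are told in electronic energy and a barrier is measured from the reactant at its lowest located minimum, save where something else is named. The calculation arrives at a barrier that comes to 37.1 kcal/mol in electronic energy above the reactant at its lowest located minimum at ωB97M-V/def2-TZVP//B3LYP-D3(BJ)/def2-SVP in the gas phase. The blind forecast of 33.0 kcal/mol for the barrier in electronic energy above the reactant at its lowest located minimum at ωB97M-V/def2-TZVP//B3LYP-D3(BJ)/def2-SVP in the gas phase turned out 4.1 kcal/mol too low.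

Is that the only figure one may quote for this saddle point? What happens once the zero-point motion enters? The next figure is a barrier that comes to 35.2 kcal/mol in electronic energy with zero-point energy above the reactant at its lowest located minimum at ωB97M-V/def2-TZVP//B3LYP-D3(BJ)/def2-SVP in the gas phase. One step on stands a barrier that comes to 35.0 kcal/mol in enthalpy above the reactant at its lowest located minimum at ωB97M-V/def2-TZVP//B3LYP-D3(BJ)/def2-SVP in the gas phase. Passing to free energy brings a barrier that comes to 35.7 kcal/mol in free energy (harmonic, 1 atm) above the reactant at its lowest located minimum at ωB97M-V/def2-TZVP//B3LYP-D3(BJ)/def2-SVP in the gas phase. What of the low modes? Their treatment brings a barrier that comes to 35.7 kcal/mol in free energy (low modes after Grimme, 1 atm) above the reactant at its lowest located minimum at ωB97M-V/def2-TZVP//B3LYP-D3(BJ)/def2-SVP in the gas phase.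

One choice remains to be examined. For dissolved species, the standard state is the reference concentration at which each species is counted in a free energy. On that footing the harmonic treatment has a barrier that comes to 35.7 kcal/mol in free energy (harmonic, 1 M) above the reactant at its lowest located minimum at ωB97M-V/def2-TZVP//B3LYP-D3(BJ)/def2-SVP in the gas phase. The low-mode treatment has a barrier that comes to 35.7 kcal/mol in free energy (low modes after Grimme, 1 M) above the reactant at its lowest located minimum at ωB97M-V/def2-TZVP//B3LYP-D3(BJ)/def2-SVP in the gas phase.

And if the geometries stay while the method of the energy changes? The barrier in electronic energy above the reactant at its lowest located minimum in the gas phase, always with the saddle point and the minima on both sides as optimised at B3LYP-D3(BJ)/def2-SVP, comes to 30.2 kcal/mol at B3LYP-D3(BJ)/def2-SVP, 37.7 kcal/mol at M06-2X/6-311+G(d,p), 34.3 kcal/mol at PBE0-D3(BJ)/def2-SVP, 32.7 kcal/mol at PBE0-D3(BJ)/def2-TZVP and 37.1 kcal/mol at ωB97M-V/def2-TZVP. What does each shift amount to against the geometry's own level? For the first comparison, set against B3LYP-D3(BJ)/def2-SVP, M06-2X/6-311+G(d,p)//B3LYP-D3(BJ)/def2-SVP raises the barrier, counted from the reactant at its lowest located minimum, by 7.5 kcal/mol; both barriers are in electronic energy in the gas phase. Next, set against B3LYP-D3(BJ)/def2-SVP, PBE0-D3(BJ)/def2-SVP//B3LYP-D3(BJ)/def2-SVP raises the barrier, counted from the reactant at its lowest located minimum, by 4.1 kcal/mol; both barriers are in electronic energy in the gas phase. Then, set against B3LYP-D3(BJ)/def2-SVP, PBE0-D3(BJ)/def2-TZVP//B3LYP-D3(BJ)/def2-SVP raises the barrier, counted from the reactant at its lowest located minimum, by 2.5 kcal/mol; both barriers are in electronic energy in the gas phase.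

Where does the step lead? The path shows a -13.9 kcal/mol reaction energy in electronic energy between the minima at the two ends of the path at ωB97M-V/def2-TZVP//B3LYP-D3(BJ)/def2-SVP in the gas phase. The geometry's own level shows a -12.0 kcal/mol reaction energy in electronic energy between the minima at the two ends of the path at B3LYP-D3(BJ)/def2-SVP in the gas phase. The calculation also has a -15.5 kcal/mol reaction energy in electronic energy between the reactant and the product, each at its lowest located minimum at ωB97M-V/def2-TZVP//B3LYP-D3(BJ)/def2-SVP in the gas phase. The blind forecast of -18.0 kcal/mol for the reaction energy in electronic energy between the reactant and the product, each at its lowest located minimum at ωB97M-V/def2-TZVP//B3LYP-D3(BJ)/def2-SVP in the gas phase turned out 2.5 kcal/mol too low.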